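The bonds to make and break can be read straight off the drawing, `O[C:5](O)=[O:9].C=[C:2](C)[NH:7]N>>C=[C:2](C)[O:9][C:5](O)(O)[NH:7]N`: N7-C5 and C2-O9 form, N7-C2 breaks, and C5-O9 drops to a single bond. A synthetic chemist sees a swap of partners here. C2 starts out carrying the methylene end, a methyl group and N7; it ends up carrying the same two carbons and O9. C5 starts out as the carbon of the acid, with two hydroxyl groups and a double bond to O9; it keeps both hydroxyl groups and O9, and takes on N7 as its fourth neighbour. N7 keeps its hydrogen and its second nitrogen, and no hydrogen changes place anywhere in the step. The two molecules become one.

The saddle point and the minima on both sides were optimised at B3LYP-D3(BJ)/def2-SVP in the gas phase, and every other level named below is a single point on those geometries. At the saddle point the reacting atoms C2, N7, C5 and O9 form a ring of four atoms. Two things are open. How high is the barrier to this swap of partners, and by how much does that number differ from one level to the next?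

Energies are given in electronic energy at B3LYP-D3(BJ)/def2-SVP in the gas phase, unless something else is named, and a barrier is counted from the separated molecules. For the step as drawn, the calculation finds a barrier of 59.3 kcal/mol in electronic energy above the separated molecules at B3LYP-D3(BJ)/def2-SVP in the gas phase. What does the dispersion term contribute on these structures? With that term taken away, the calculation has a barrier of 65.3 kcal/mol in electronic energy above the separated molecules at B3LYP/def2-SVP//B3LYP-D3(BJ)/def2-SVP in the gas phase. At B3LYP-D3(BJ)/def2-SVP, in electronic energy, the D3(BJ) dispersion term lowers the barrier, counted from the separated molecules, by 6.0 kcal/mol.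

Two levels remain, and each differs from the geometry's own level in both functional and basis set. One of them brings a barrier of 61.5 kcal/mol in electronic energy above the separated molecules at M06-2X/def2-TZVP//B3LYP-D3(BJ)/def2-SVP in the gas phase. In electronic energy in the gas phase, the change from B3LYP-D3(BJ)/def2-SVP to M06-2X/def2-TZVP//B3LYP-D3(BJ)/def2-SVP raises the barrier, counted from the separated molecules, by 2.1 kcal/mol. The other, on those structures too, has a barrier of 59.5 kcal/mol in electronic energy above the separated molecules at ωB97M-V/def2-TZVP//B3LYP-D3(BJ)/def2-SVP in the gas phase. In electronic energy in the gas phase, the change from B3LYP-D3(BJ)/def2-SVP to ωB97M-V/def2-TZVP//B3LYP-D3(BJ)/def2-SVP moves the barrier, counted from the separated molecules, by 0.1 kcal/mol, which counts as about the same.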